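`CC[C:8](=[CH2:9])[O:6][B:3](C)C.C[CH:2]=[O:4]>>CC[C:8]([CH2:9][C@@H:2](C)[O:4][B:3](C)C)=[O:6]` and `COC[C:8](=[CH2:9])[O:6][B:3](C)C.C[CH:2]=[O:4]>>COC[C:8]([CH2:9][C@H:2](C)[O:4][B:3](C)C)=[O:6]`.

Taken from left to right as drawn, each of the two reactions is an aldol addition of a boron enolate to an aldehyde over a ring of six in which boron passes from the enolate's oxygen to the aldehyde's.

Same in both: the left-hand side pairs acetaldehyde, with C2 as its carbonyl carbon and O4 as its oxygen, with a boron enolate in which O6 joins C8 to B3, B3 carries two methyl groups, and C8 is double-bonded to the methylene carbon C9. The right-hand side is one open-chain molecule in each case: the ketone carbon C8 is joined through C9 to C2, and C2 holds O4, a methyl group and a hydrogen. Bond changes, once for both: C9-C2 and B3-O4 are new on the right-hand side, and O6-B3 is gone. C8-O6 rises to a double bond, while C9-C8 and O4-C2 each drop to a single bond. The one thing changed is the group on C8. The ethyl member has an ethyl group there; the methoxymethyl member has a methoxymethyl group, with an oxygen between its methylene and its methyl. On the left-hand side this group sits on the enolate carbon C8, an atom whose bonds change, next to O6 and C9. On the right-hand side it sits on the ketone carbon C8, with C2 one atom beyond C9. None of the group's own bonds changes.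

What is compared throughout is the electronic reaction energy in the gas phase; a difference of 1.0 kcal/mol or less is too close to call; above that, the lower reaction energy is the more negative or less positive one; either member's reaction energy is a difference between the separate, relaxed molecules of the two sides: right-hand side less left-hand side; the four numbers rest on the structures optimised at B3LYP-D3(BJ)/def2-SVP.

The reaction energies at B3LYP/def2-SVP are -27.8 kcal/mol (the ethyl member) and -25.9 kcal/mol (the methoxymethyl member): the ethyl member is lower in reaction energy by 1.9 kcal/mol.

At B3LYP-D3(BJ)/def2-SVP, -32.0 kcal/mol is computed as the reaction energy of the ethyl member, -31.0 kcal/mol as that of the methoxymethyl member; with a difference of 1.0 kcal/mol no lower member is named.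

The difference, the methoxymethyl member's reaction energy less the ethyl member's, is what a formal exchange would cost or give: the methoxymethyl member's reaction forwards together with the ethyl member's backwards.

Between B3LYP/def2-SVP and B3LYP-D3(BJ)/def2-SVP the shifts in reaction energy are -4.2 kcal/mol for the ethyl member, -5.1 kcal/mol for the methoxymethyl member; the difference reads +1.9 kcal/mol at B3LYP/def2-SVP and +1.0 kcal/mol at B3LYP-D3(BJ)/def2-SVP and so changes by 0.9 kcal/mol.

The count for this class covers 43 pairs built from 38 reactions: this change of level shifts a reaction energy by 4.1 kcal/mol and the difference within a pair by 0.7 kcal/mol, median sizes; in eight pairs out of ten the difference changes by at most 1.6 kcal/mol; of 34 pairs with a lower member at B3LYP/def2-SVP, that member is still the lower at B3LYP-D3(BJ)/def2-SVP in 29, the other one in none, and the call is too close in 5; the pairs counted for the class include this pair.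

For a pair of the class that was not counted, the difference at B3LYP-D3(BJ)/def2-SVP can be put equal to the one at B3LYP/def2-SVP, a rule that is off by 1.6 kcal/mol or less eight times out of ten; of the 34 ranked pairs the ranking survives in 29; one reaction energy alone shifts by 4.1 kcal/mol in the median, at least double the 0.7 kcal/mol of a difference; agreement between the two settings is counted; the accuracy of either level is a separate matter.

For this pair the rule is off by 0.9 kcal/mol, a miss within the 1.6 kcal/mol that covers eight pairs in ten; the ranking that can be given at B3LYP/def2-SVP, with the ethyl member lower, is too close to call at B3LYP-D3(BJ)/def2-SVP.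

How often such an estimate holds was counted on some computed cases of the class; for further cases it may hold less often.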